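Frontier orbital energies are where I start, and they belong to two molecules: partner A is `COC/[CH:2]=[N+:7]1/CCC(=O)[N-:4]1`, which bears C2, N4 and N7, and partner B is `[CH2:9]=[N:8]C`, which bears N8 and C9. Partner A shows the HOMO of partner A at -6.2 eV at B3LYP-D3(BJ)/def2-SVP and the LUMO of partner A at -1.8 eV at B3LYP-D3(BJ)/def2-SVP. Partner B shows the HOMO of partner B at -6.9 eV at B3LYP-D3(BJ)/def2-SVP and the LUMO of partner B at -0.3 eV at B3LYP-D3(BJ)/def2-SVP. Which filled orbital lies closer to which empty one? The gap from the HOMO of partner B to the LUMO of partner A at B3LYP-D3(BJ)/def2-SVP, 5.1 eV, is smaller than the gap from the HOMO of partner A to the LUMO of partner B at B3LYP-D3(BJ)/def2-SVP, 5.9 eV. Does the electron flow run that way once the partners meet? That question waits until the bonds are in view.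

The step as drawn is `COC/[CH:2]=[N+:7]1/CCC(=O)[N-:4]1.C[N:8]=[CH2:9]>>COC[C@H:2]1[N:7]2CCC(=O)[N:4]2[N:8](C)[CH2:9]1`. The step drawn here, read from left to right, is a 1,3-dipolar cycloaddition of an azomethine imine to an imine. This way round is one of two ways in which these two partners could add; calculation alone does not settle which way such partners take in an experiment.

The ring of partner A has five atoms, with the formal positive charge on N7 and the formal negative charge on N4, and N4 is bonded to the ring carbonyl carbon. C2 sits outside the ring, double-bonded to N7, and carries the methoxymethyl group. In partner B, N8 carries a methyl group and C9 is a methylene end. Two bonds form, C2-C9 and N4-N8. C2-N7 drops to a single bond, and C9-N8 drops to a single bond. The product is two five-membered rings that share a nitrogen-nitrogen bond.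

Do the two new bonds form in step, or does one run ahead? And where between reactant and product does the top of the climb lie? The saddle point has C2-C9 at 1.86 Å and N4-N8 at 2.42 Å at the transition state. Against that, the other end of the path has C2-C9 at 1.54 Å at the product end of the path and N4-N8 at 1.40 Å.

Which new bond has come further? Bond orders are Wiberg bond orders in the IAO basis and charges are IAO charges, at B3LYP-D3(BJ)/def2-SVP. The bond order of C2-C9 at the transition state, 0.57, is larger than that of N4-N8, 0.25. Counted as progress, C2-C9 has made 58% of its change in bond order at the transition state, and N4-N8 has made 26% of its change in bond order. Along the path C2-C9 changes before N4-N8, and the path runs in one stage. On average the two forming bonds stand at 42% of their change in bond order at the transition state, and the transition state is central.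

Now back to the electrons: which partner gives them? Partner A has given up 0.08 e of charge at the transition state, and partner B has taken up 0.08 e of charge at the transition state.

How high is the climb? The setting, unless another is named: electronic energy, ωB97M-V/def2-TZVP//B3LYP-D3(BJ)/def2-SVP, the gas phase, with a barrier measured from the complex of the two partners. The path computed for this step runs through the endo saddle point. The calculation gives a 28.6 kcal/mol barrier above the complex of the two partners, in electronic energy at ωB97M-V/def2-TZVP//B3LYP-D3(BJ)/def2-SVP in the gas phase. Where does the step end? Closing the new ring comes with a reaction energy of -6.5 kcal/mol between the minima at the two ends of the path, in electronic energy at ωB97M-V/def2-TZVP//B3LYP-D3(BJ)/def2-SVP in the gas phase.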